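As drawn, the step is `C[C:6]1=[CH:4][C:5](=O)[C@:1]1(C)OC(F)(F)F>>C/[C:6]([CH:4]=[C:5]=O)=[C:1](\C)OC(F)(F)F`. Take the substituents carbon by carbon. C1 is the saturated carbon of the ring: it carries a methyl group and a trifluoromethoxy group, and its other two bonds go to C5 and C6. With four different partners, C1 is a stereocentre, and the drawing gives it a defined configuration. C5 is the carbonyl carbon, and it stands directly beside C1. C4 bears one hydrogen and nothing else outside the ring. C6 bears a methyl group and is joined to C4 by the double bond of the ring. The starting material is therefore a cyclobutenone: a ring of four carbons that holds a ketone and an alkene.

On the right of the arrow there is no ring at all. C5-C1 breaks, and it is the one bond lost outright. Every other atom keeps the neighbours it had, and no bond forms between new partners. C5-C4 rises to a double bond, and C5 keeps its oxygen, giving the open chain a ketene at one end. C6-C1 rises to a double bond, and C4-C6 drops to a single bond. The alkene now lies between C6 and C1. The trifluoromethoxy group stays on C1, and each methyl group stays on its carbon. C1 is no stereocentre in the product, where it is a double-bond carbon. The product is a vinylketene, an isomer of the starting material.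

How high is the barrier to this ring opening?

No structure was relaxed in a solvent: each number there rests on single points at the gas-phase geometries and is set against the gas phase; energies are electronic, at B3LYP-D3(BJ)/def2-SVP, the barrier counted from the minimum at the reactant end of the path; 0.5 kcal/mol or less counts as about the same. In the calculation the ring opening has a barrier of 32.3 kcal/mol in the gas phase. The conductor-like model raises the barrier by 1.3 kcal/mol in acetonitrile and raises it by 0.7 kcal/mol in toluene. SMD raises the barrier by 1.5 kcal/mol in acetonitrile and raises it by 1.0 kcal/mol in toluene. For each solvent the two continuum models, the conductor-like one and SMD, give barriers within 0.5 kcal/mol of each other. Charges are IAO charges. The labelled atoms are the ring carbons as drawn, C1 with its methyl and trifluoromethoxy groups, C4 with its hydrogen, C5 with its oxygen and C6 with its methyl group; at them C5-C1 breaks, C5-C4 rises to a double bond, C6-C1 rises to a double bond and C4-C6 drops to a single bond. Signs aside, the labelled atoms bear about as much charge at the transition state as at the reactant end of the path. Take 100 steps computed alike whose labelled atoms bear about as much charge, signs aside, at the transition state: acetonitrile in the conductor-like model lowers the barrier in 48 of them, leaves it about the same in 35 and raises it in 17; this step is among the 17 with the higher barrier; in SMD acetonitrile raises this step's barrier.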